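`COC[C@:3]12[CH:9]=[CH:7][C@H:10]([CH2:5][CH2:8]1)[C:6](C#N)=[C:1]2C#N`

Which groups sit on or next to the reacting atoms? The bridgehead C3 carries a methoxymethyl group, and the other bridgehead, C10, carries a hydrogen. Next to C3 stands C1 with a cyano group, and next to C10 stands C6 with a second cyano group. The remaining neighbours of the bridgeheads are C9 and C7, each with one hydrogen, and the methylene carbons C8 and C5. The reaction as drawn is `COC[C@:3]12[CH:9]=[CH:7][C@H:10]([CH2:5][CH2:8]1)[C:6](C#N)=[C:1]2C#N>>COC[c:3]1[cH:9][cH:7][cH:10][c:6](C#N)[c:1]1C#N.[CH2:5]=[CH2:8]`. As drawn, from left to right, this step is a retro-Diels-Alder loss of an alkene from a bicyclooctadiene to an arene.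

How is the reactant put together? Three two-carbon bridges link C3 and C10. In one, C9 and C7 are joined by a double bond and bear hydrogens. In another, C1 and C6 are joined by a double bond and bear the cyano groups. In the third, C8 and C5 are joined by a single bond, with C8 bonded to C3 and C5 bonded to C10. Any two bridges make a six-membered ring with the bridgeheads.

Which bonds change? Two bonds break: C3-C8 and C10-C5. C5-C8 rises to a double bond, and this bridge leaves as ethene, `C=C`. C3-C9, C3-C1, C7-C10 and C10-C6 gain double-bond character. C9-C7 and C6-C1, drawn double in the reactant, become bonds of the new ring.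

What is new in the product? C3, C9, C7, C10, C6 and C1 now form a benzene ring, `COC[c:3]1[cH:9][cH:7][cH:10][c:6](C#N)[c:1]1C#N`. C3 bears the methoxymethyl group, C1 and C6 bear the cyano groups, and C9, C7 and C10 bear one hydrogen each.

On geometries from B3LYP-D3(BJ)/def2-SVP throughout: electronic energies in the gas phase, with barriers from the reactant at its lowest located minimum. 29.3 kcal/mol at B3LYP-D3(BJ)/def2-SVP, 35.6 kcal/mol at ωB97M-V/def2-TZVP: this step's barrier moves by +6.3 kcal/mol between the two. Among the 112 steps of its class computed alike the median move is +6.6 kcal/mol; between +5.8 kcal/mol and +7.9 kcal/mol lie eight of ten: this step lies inside that span. What to allow for on a next step of this class computed alike: 1.3 kcal/mol around the barrier at B3LYP-D3(BJ)/def2-SVP with the class's median added, as in eight of ten or more of these steps. For this step too the sum came within the allowance: 35.9 kcal/mol, 0.3 kcal/mol from its barrier at ωB97M-V/def2-TZVP; without the median added the miss is 6.3 kcal/mol; this step is itself among the 112 steps counted.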